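The forecaster had the structures, the bonds that change, the level and the medium in front of it. It had no number from the calculation, neither an energy nor a length. I start where it started, with the drawing.

I write the step out: `C[N+:1](C)([CH2-:8])[CH2:7][CH2:2]CC#N>>C[N:1](C)[CH3:8].N#CC[CH:2]=[CH2:7]`.

The step drawn here, read from left to right, is an alpha',beta elimination of a free ammonium ylide over five centres, the ylide carbon taking the beta hydrogen, giving an alkene and a tertiary amine.

Now I read the drawing. N1 carries a positive formal charge and C8 a negative one, and the two are bonded. N1 also holds two methyl groups and C7. C7 is joined to C2. C2 carries H2 and a methylene group, and that methylene group ends in the cyano group. So the cyano group stands one carbon away from C2. H2-C8 forms. H2-C2 breaks. C7-N1 breaks. C2-C7 rises to a double bond. One molecule becomes two: an amine and an alkene.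

What would someone with only this drawing say? The forecaster reasoned that C8 would be a strong base. It argued that such a base should pull the proton with ease. It thought the cost would lie elsewhere. It expected a price for bringing the five atoms into line, and it expected another for stretching C7-N1. The forecaster judged that H2 would be an ordinary proton, since the cyano group could exert only a weak pull. The forecaster inferred a barrier from these costs. It pictured H2 between C2 and C8 at the saddle point, with H2-C2 clearly stretched. The forecaster expected C7-N1 to be elongated, breaking but unsevered. Overall the transition state should be central.

Now the calculation. I take the climb. Energies are given in enthalpy at ωB97M-V/def2-TZVP//B3LYP-D3(BJ)/def2-SVP in the gas phase, unless something else is named, and a barrier is counted from the reactant at its lowest located minimum. For this step I get a barrier of 9.1 kcal/mol in enthalpy above the reactant at its lowest located minimum at ωB97M-V/def2-TZVP//B3LYP-D3(BJ)/def2-SVP in the gas phase. The blind forecast of 24.0 kcal/mol for the barrier in enthalpy above the reactant at its lowest located minimum at ωB97M-V/def2-TZVP//B3LYP-D3(BJ)/def2-SVP in the gas phase lies 14.9 kcal/mol over the calculated value. The step as a whole comes with a reaction energy in enthalpy between the separate, relaxed molecules of the two sides at ωB97M-V/def2-TZVP//B3LYP-D3(BJ)/def2-SVP in the gas phase that comes to -38.9 kcal/mol.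

Next, the geometry. I take the breaking bond to hydrogen. The optimised structure has an H2-C2 distance of 1.10 Å at the reactant end of the path and an H2-C2 distance of 1.12 Å at the transition state. The forecast of 1.40 Å for H2-C2 is 0.28 Å longer than the calculated value.

The bond to the nitrogen comes next. Here I find a C7-N1 distance of 1.53 Å at the reactant end of the path and a C7-N1 distance of 1.74 Å at the transition state. The forecast of 2.05 Å for C7-N1 is 0.31 Å longer than the calculated value.

Then the bond that forms. The structure has an H2-C8 distance of 2.23 Å and, at the close, an H2-C8 distance of 1.10 Å at the product end of the path. H2-C8 at the transition state, 2.23 Å, is longer than H2-C2, 1.12 Å. The chain from hydrogen to nitrogen has an angle H2-C2-C7-N1 of 9° at the transition state.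

How far has each bond come? By bond order is meant the Wiberg bond order in the IAO basis, by charge the IAO charge, at B3LYP-D3(BJ)/def2-SVP. The transition state holds an H2-C8 bond order of 0.07 at the transition state, an H2-C2 bond order of 0.87 and a C7-N1 bond order of 0.70. The bond order of C7-N1 at the transition state, 0.70, is smaller than that of H2-C2, 0.87. Between the two future alkene carbons I find a C2-C7 bond order of 1.06 at the transition state.

I check the charges on two carbons. The ylide end has -0.68 e on C8 at the reactant end of the path and -0.60 e on C8 at the transition state. The methylene carbon on nitrogen has -0.15 e on C7 at the reactant end of the path and -0.23 e on C7 at the transition state.

Now I turn the bond orders into progress. For the forming bond, H2-C8 stands at 8% of its change in bond order. For the breaking bond to hydrogen, H2-C2 stands at 8% of its change in bond order. For the bond to nitrogen, C7-N1 stands at 24% of its change in bond order. At the transition state, C7-N1 is further along than H2-C2. The three forming and breaking bonds have made 13% of their change in bond order on average at the transition state. The step carries a synchronicity of 0.60 at the transition state.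

Where on the path does all this stand? The blind forecast that the transition state would be central does not hold: the saddle point is early.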